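`C[N+:5]([C-:7](c1cccc(C(F)(F)F)c1)[CH:9]=[CH2:3])=[CH2:2]>>C[N:5]1[C:7](c2cccc(C(F)(F)F)c2)=[CH:9][CH2:3][CH2:2]1`

`C[Si](C)(C)[C-:7]([CH:9]=[CH2:3])[N+:5](C)=[CH2:2]>>C[Si](C)(C)[C:7]1=[CH:9][CH2:3][CH2:2][N:5]1C`

Read from left to right, both reactions drawn here are of one class: each is a 1,5-electrocyclisation of a C-vinyl azomethine ylide.

The reacting skeleton is identical in the 3-(trifluoromethyl)phenyl member and the trimethylsilyl member. Each reactant is an open five-atom chain running C2, N5, C7, C9, C3. N5 carries a methyl group and the formal plus charge, and it is double-bonded to the methylene end C2. C7 is bonded to N5 and carries the formal minus charge. It also holds the vinyl unit, in which C9 is double-bonded to the terminal carbon C3.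

As drawn, C2-C3 forms and joins the two ends of the chain, and no bond breaks. N5-C2 drops to a single bond, C9-C3 drops to a single bond, and C7-C9 rises to a double bond. The formal charges on N5 and C7 are gone in the drawn products.

The changed group sits directly on C7. That atom is no end of the new bond, but it is an end of C7-C9, and it is bonded to N5 and C9, which are each bonded to one end of the new bond. In the 3-(trifluoromethyl)phenyl member, C7 holds a benzene ring through one ring carbon, with the trifluoromethyl group in the meta position to that carbon. In the trimethylsilyl member, C7 holds a silicon atom bearing three methyl groups.

Each product is neutral and holds a five-membered ring of one nitrogen and four carbons. Its ring double bond is C7-C9, with the changed group still on C7 and the methyl group still on N5.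

Either member's barrier starts from the reactant at its lowest located minimum; every barrier below is computed at B3LYP-D3(BJ)/def2-SVP in the gas phase; no structure is optimised anew for the other kind of energy: geometries and harmonic frequencies are those of B3LYP-D3(BJ)/def2-SVP; which barrier is the lower is said only for gaps over 1.0 kcal/mol; a zero-point-corrected energy holds the electronic energy and the zero-point energy of the harmonic vibrations.

For the 3-(trifluoromethyl)phenyl member the barrier in electronic energy is 11.1 kcal/mol, for the trimethylsilyl member it is 9.2 kcal/mol, a gap of 1.9 kcal/mol with the trimethylsilyl member as the lower.

In the zero-point-corrected energy the barrier is 10.8 kcal/mol for the 3-(trifluoromethyl)phenyl member and 8.4 kcal/mol for the trimethylsilyl member: the trimethylsilyl member has the lower barrier, by 2.4 kcal/mol.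

Between electronic energy and the zero-point-corrected energy the two barriers move by -0.3 kcal/mol (the 3-(trifluoromethyl)phenyl member) and -0.8 kcal/mol (the trimethylsilyl member); taken as the trimethylsilyl member's barrier less the 3-(trifluoromethyl)phenyl member's, the gap is -1.9 kcal/mol in electronic energy and -2.4 kcal/mol in the zero-point-corrected energy, a move of 0.5 kcal/mol.

With 141 pairs of 99 reactions of this class counted, a barrier's move has a median size of 0.2 kcal/mol, a gap's move one of 0.1 kcal/mol, and eight of ten gaps move by no more than 0.3 kcal/mol; among the 72 pairs with a called gap in electronic energy the order is the same in the zero-point-corrected energy for 71, the other way round for none and too close to call for 1; the count takes in this pair too.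

Turning to a further pair of the class, what the gap is in electronic energy serves as the estimate in the zero-point-corrected energy, and eight of ten stay within 0.3 kcal/mol of that; a single barrier is another matter: its median move, 0.2 kcal/mol, is at least twice the gap's, 0.1 kcal/mol; these numbers leave aside how near the harmonic treatment comes to the truth.

The gap of this pair moves by 0.5 kcal/mol, which lies beyond the 0.3 kcal/mol that covers eight cases of ten; the trimethylsilyl member has the lower barrier in electronic energy and in the zero-point-corrected energy alike: the order holds.

How often such an estimate holds was counted on some computed cases of the class; for further cases it may hold less often.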